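`c1c[c:4]([I:3])ccc1C1=NCCC1.[Cu:2]<-1([N:1]2C(CCC2)=O)<-[n]2ccccc2-c2[n]1cccc2`

I begin with what stays put. The aryl ring stays whole. The imine ring stays on that aryl ring, para to C4. The lactam ring stays on Cu2 through N1, and its carbonyl stays intact. Both pyridine rings stay on Cu2 too. Only the aryl iodide and the metal change partners. Here is the step, from an aryl iodide and a copper lactam complex to an aryl copper iodide: `c1c[c:4]([I:3])ccc1C1=NCCC1.[Cu:2]<-1([N:1]2C(CCC2)=O)<-[n]2ccccc2-c2[n]1cccc2>>[Cu:2]<-1([I:3])(<-[n]2ccccc2-c2cccc[n]12)([N:1]1C(CCC1)=O)[c:4]1ccc(C2CCCN=2)cc1`

What happens here is the cleavage of an aryl-halogen bond at a neutral copper complex, an oxidative addition. I want the source settled before I read any figure. Both geometries and energies come from a neural network potential named OrbMol v2. Now I read the metal. The ligands of Cu2 at the start include bipyridine and a deprotonated pyrrolidinone. In the drawing an arrow marks a bond for which the ligand gives both electrons. Then I follow the atoms at the centre of the change. In the drawing Cu2-C4 and Cu2-I3 form, and C4-I3 breaks. I look at the start again. The two drawn molecules lie together as one complex at the start. At the start the aryl halide lies beside the complex and is not bound to Cu2, so the barrier holds its whole approach.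

The forecaster was given the drawing, the kind of step, the method and a note on the starting form, and no number. The forecaster took Cu2 as an electron-rich centre, with the chelating bipyridine a modest donor and the anionic lactam nitrogen N1 pushing density onto the metal until it could attack the C4-I3 bond. The product had to hold a crowded copper centre in a form that the metal keeps reluctantly, so the forecaster called the step uphill. The weak C4-I3 bond helped, and the para imine ring withdrew a little electron density, but that group sat remote and was judged to shift the barrier only slightly. The start was read as a bound minimum held by dispersion and electrostatics, and the forecaster added something to the barrier for the attraction given up as the geometry distorted, with nothing around the polarised transition state to stabilise it. The new Cu2-C4 and Cu2-I3 bonds paid back part of the cost, yet the product was still thought strained and well above the start. The transition state was pictured as a late triangle of Cu2, C4 and I3, with Cu2-C4 almost formed and C4-I3 moderately stretched.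

Now I turn to the calculation. OrbMol v2 imitates ωB97M-V/def2-TZVPD, and a small network taught at this level on like steps corrected the electronic energies. All three points were computed with paired spins, as a singlet. The electronic energies hold no zero-point energy. Gas-phase electronic energy is meant, measured from the first minimum. The climb comes to a barrier of 28.5 kcal/mol. Only one starting conformer and arrangement of the partners was followed. For the barrier the forecast stood at 29.0 kcal/mol, 0.5 kcal/mol too high. I turn to the end point. The second minimum sits 23.4 kcal/mol above the first. On end minus start the forecaster offered 14.0 kcal/mol, which is 9.4 kcal/mol too low. I also find a return barrier of 5.1 kcal/mol.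

How far has the old bond stretched? C4-I3 measures 2.42 Å at the saddle point, against 2.09 Å in the first minimum and 3.03 Å in the second minimum. For C4-I3 at the saddle point the guess came to 2.40 Å, 0.02 Å too short. How far along is the new carbon bond? Cu2-C4 is 2.06 Å at the saddle and 1.91 Å in the second minimum. For Cu2-C4 in the transition state the guess came to 1.98 Å, 0.08 Å too short. How does the iodine sit on the metal? At the transition state Cu2-I3 is 2.53 Å, in the second minimum 2.49 Å. The lactam nitrogen moves as well. Cu2-N1 runs from 1.97 Å at the saddle to 1.90 Å in the second minimum. The angles at the metal come last. At the saddle point the angle C4-Cu2-I3 is 63°, in the second minimum 86°. The angle N1-Cu2-C4 is 94° in the transition structure and 85° in the second minimum. That ends my reading. Just this one step of the cycle was computed. Copper holds one nitrogen of the chelating ligand only loosely at the end of this step.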